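Start with what sits on the reacting atoms. The diene `C/[CH:8]=[CH:6]\[CH:5]=[CH2:2]` carries a methyl group on C8 and ends in a methylene end at C2. The imine `C/[N:3]=[CH:4]/c1cccnc1` has a methyl group on N3 and a pyridine ring on C4. Drawn out, the step is `C/[CH:8]=[CH:6]\[CH:5]=[CH2:2].C/[N:3]=[CH:4]/c1cccnc1>>C[C@@H:8]1[CH:6]=[CH:5][CH2:2][C@@H:4](c2cccnc2)[N:3]1C`.

The step drawn here, read from left to right, is a hetero-Diels-Alder reaction of a diene with a heterodienophile. Two bonds form, C2-C4 and C8-N3, and the product ring holds six atoms. C5-C6 rises to a double bond, while C2-C5, C6-C8 and C4-N3 each drop to a single bond. At the transition state the reacting atoms form a ring of six atoms, with an endo shape.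

The forecaster reasoned that a neutral imine with a methyl group on nitrogen would be only a moderate electrophile. The forecaster judged that the pyridine ring on C4 would pull electrons only weakly. The methyl group on C8 was expected to get in the way of the incoming imine and the methyl group on N3, and that should push the barrier up. The forecaster reasoned that trading two pi bonds for two sigma bonds should release energy. It argued that the pi bond of the imine would be costly to give up, and that the groups side by side in the product would trim the gain.

To put a number on the climb, the level is ωB97M-V/def2-TZVP//B3LYP-D3(BJ)/def2-SVP in the gas phase, the energies are given in electronic energy and a barrier is counted from the separated molecules, unless something else is named. The calculation gives a 33.3 kcal/mol barrier above the separated molecules, in electronic energy at ωB97M-V/def2-TZVP//B3LYP-D3(BJ)/def2-SVP in the gas phase. On the height of that climb, the blind forecast of 30.0 kcal/mol for the barrier in electronic energy above the separated molecules at ωB97M-V/def2-TZVP//B3LYP-D3(BJ)/def2-SVP in the gas phase lies 3.3 kcal/mol under the calculated value.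

Now go through the kinds of energy a chemist might quote. Zero-point energy comes in with a 35.3 kcal/mol barrier above the separated molecules, in electronic energy with zero-point energy at ωB97M-V/def2-TZVP//B3LYP-D3(BJ)/def2-SVP in the gas phase. Enthalpy brings a 34.2 kcal/mol barrier above the separated molecules, in enthalpy at ωB97M-V/def2-TZVP//B3LYP-D3(BJ)/def2-SVP in the gas phase. Free energy appears as a 49.6 kcal/mol barrier above the separated molecules, in free energy (harmonic, 1 atm) at ωB97M-V/def2-TZVP//B3LYP-D3(BJ)/def2-SVP in the gas phase. The treatment of the low modes yields a 50.0 kcal/mol barrier above the separated molecules, in free energy (low modes after Grimme, 1 atm) at ωB97M-V/def2-TZVP//B3LYP-D3(BJ)/def2-SVP in the gas phase.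

The standard state says at which gas pressure or which fixed concentration of dissolved molecules a free energy is counted. On the molar footing the harmonic treatment shows a 47.7 kcal/mol barrier above the separated molecules, in free energy (harmonic, 1 M) at ωB97M-V/def2-TZVP//B3LYP-D3(BJ)/def2-SVP in the gas phase. The low-mode treatment on that footing shows a 48.1 kcal/mol barrier above the separated molecules, in free energy (low modes after Grimme, 1 M) at ωB97M-V/def2-TZVP//B3LYP-D3(BJ)/def2-SVP in the gas phase.

So far the count has started from molecules kept apart. The two partners also sit together at the reactant end of the path, and from that minimum the calculation has a 35.9 kcal/mol barrier above the complex of the two partners, in electronic energy at ωB97M-V/def2-TZVP//B3LYP-D3(BJ)/def2-SVP in the gas phase. That same starting point, with the low modes treated, carries a 39.4 kcal/mol barrier above the complex of the two partners, in free energy (low modes after Grimme, 1 atm) at ωB97M-V/def2-TZVP//B3LYP-D3(BJ)/def2-SVP in the gas phase.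

Last comes where the step leads. The step ends with a reaction energy of -23.2 kcal/mol between the minima at the two ends of the path, in electronic energy at ωB97M-V/def2-TZVP//B3LYP-D3(BJ)/def2-SVP in the gas phase. The geometry method shows a reaction energy of -20.5 kcal/mol between the minima at the two ends of the path, in electronic energy at B3LYP-D3(BJ)/def2-SVP in the gas phase. The two sides also show a reaction energy of -30.4 kcal/mol between the separate, relaxed molecules of the two sides, in electronic energy at ωB97M-V/def2-TZVP//B3LYP-D3(BJ)/def2-SVP in the gas phase. The blind forecast of -21.0 kcal/mol for the reaction energy in electronic energy between the separate, relaxed molecules of the two sides at ωB97M-V/def2-TZVP//B3LYP-D3(BJ)/def2-SVP in the gas phase lies 9.4 kcal/mol over the calculated value.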